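Start with the step as drawn: `O=[c:4]1[o:6][n:2][c:3]([CH2:9]c2ccc(-c3cccc(F)c3)cc2)[o:5]1>>O=[C:4]=[O:6].Fc1cccc(-c2ccc([CH2:9][N:2]=[C:3]=[O:5])cc2)c1`. What sits around the reacting atoms? The five-membered ring holds C3, N2, O6, C4 and O5. C3 carries a methylene group, C9, and C9 carries a phenyl ring with a fluorophenyl group on it. C4 carries the carbonyl oxygen outside the ring. N2 is bonded to C3 and to O6, and O5 bridges C3 and C4. Which bonds must change? C9-N2 forms, while C9-C3, N2-O6 and C4-O5 break. C3-O5 rises to a double bond, and so does O6-C4. On the right you find carbon dioxide and an isocyanate with C9 on its nitrogen.

The step drawn here, read from left to right, is a loss of carbon dioxide from a dioxazolone to an isocyanate (the Lossen type).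

Where do the structures come from? The saddle point and the minima on both sides were optimised at B3LYP-D3(BJ)/def2-SVP, and every other level here is a single point on those geometries. What does each level give for the barrier? And what does each give for the reaction energy?

What follows is electronic energy at B3LYP-D3(BJ)/def2-SVP in the gas phase wherever nothing else is named, with each barrier counted from the reactant at its lowest located minimum. Your starting number is a barrier of 37.1 kcal/mol in electronic energy above the reactant at its lowest located minimum at B3LYP-D3(BJ)/def2-SVP in the gas phase. The first single point yields a barrier of 42.9 kcal/mol in electronic energy above the reactant at its lowest located minimum at M06-2X/6-311+G(d,p)//B3LYP-D3(BJ)/def2-SVP in the gas phase. Three further single points share one functional and differ in basis set. The first of these has a barrier of 45.2 kcal/mol in electronic energy above the reactant at its lowest located minimum at ωB97X-D/def2-SVP//B3LYP-D3(BJ)/def2-SVP in the gas phase. With the second you get a barrier of 40.1 kcal/mol in electronic energy above the reactant at its lowest located minimum at ωB97X-D/6-311+G(d,p)//B3LYP-D3(BJ)/def2-SVP in the gas phase. The third yields a barrier of 42.7 kcal/mol in electronic energy above the reactant at its lowest located minimum at ωB97X-D/def2-TZVP//B3LYP-D3(BJ)/def2-SVP in the gas phase.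

Now look at the two sides of the reaction, the ring on the left and the separate molecules on the right. The geometry's own level returns a -38.5 kcal/mol reaction energy in electronic energy between the separate, relaxed molecules of the two sides at B3LYP-D3(BJ)/def2-SVP in the gas phase. The first single point has a -39.2 kcal/mol reaction energy in electronic energy between the separate, relaxed molecules of the two sides at M06-2X/6-311+G(d,p)//B3LYP-D3(BJ)/def2-SVP in the gas phase. Among the three that share a functional, you begin with a -36.9 kcal/mol reaction energy in electronic energy between the separate, relaxed molecules of the two sides at ωB97X-D/def2-SVP//B3LYP-D3(BJ)/def2-SVP in the gas phase. The second of them has a -41.6 kcal/mol reaction energy in electronic energy between the separate, relaxed molecules of the two sides at ωB97X-D/6-311+G(d,p)//B3LYP-D3(BJ)/def2-SVP in the gas phase. The third returns a -39.4 kcal/mol reaction energy in electronic energy between the separate, relaxed molecules of the two sides at ωB97X-D/def2-TZVP//B3LYP-D3(BJ)/def2-SVP in the gas phase.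

What remains? Set each barrier against the geometry's own level, in the same order. For the first single point, in electronic energy in the gas phase, the change from B3LYP-D3(BJ)/def2-SVP to M06-2X/6-311+G(d,p)//B3LYP-D3(BJ)/def2-SVP raises the barrier, counted from the reactant at its lowest located minimum, by 5.8 kcal/mol. Turn to the three that share a functional. For the first of them, in electronic energy in the gas phase, the change from B3LYP-D3(BJ)/def2-SVP to ωB97X-D/def2-SVP//B3LYP-D3(BJ)/def2-SVP raises the barrier, counted from the reactant at its lowest located minimum, by 8.1 kcal/mol. For the second, in electronic energy in the gas phase, the change from B3LYP-D3(BJ)/def2-SVP to ωB97X-D/6-311+G(d,p)//B3LYP-D3(BJ)/def2-SVP raises the barrier, counted from the reactant at its lowest located minimum, by 3.0 kcal/mol. For the third, in electronic energy in the gas phase, the change from B3LYP-D3(BJ)/def2-SVP to ωB97X-D/def2-TZVP//B3LYP-D3(BJ)/def2-SVP raises the barrier, counted from the reactant at its lowest located minimum, by 5.6 kcal/mol.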